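On seeing `c1c2[C@@H](C[N:5](CC)CCC[CH2:7][Br:6])CCc2c(c(O)c1)O>>[C@@H]1(CCc2c(c(O)ccc21)O)C[N+:5]1(CCC[CH2:7]1)CC.[Br-:6]` the forecaster thought about charge, since a neutral reactant would give a cation and a bromide anion. What happens here is a ring closure in which an amine drives out bromide from its own chain. The new ring in the product has five atoms, one nitrogen and four carbons. N5-C7 forms and C7-Br6 breaks.

What would the step have to pay for? The forecaster reasoned that only the attraction inside the developing ion pair would cover this separation of charge. And what might help it? The forecaster argued that a closure within one molecule would avoid the large entropy loss of bringing two molecules together. It expected the price to be the freezing of a few rotors. The forecaster reasoned that three alkyl groups would make the nitrogen a good donor. Bromide should be a good leaving group, and the carbon-bromine bond should stretch easily. The forecaster concluded that these points would add up to a barrier of real height.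

What would the transition state look like? The forecaster expected C7-Br6 to be stretched well past its normal length, and it reasoned that this stretch would reflect substantial ionisation. N5-C7 should be longer than the final bond, but it should be well formed.

Each of these thoughts needs a number. A neural network potential named OrbMol v2 gave the coordinates and energies. Gas-phase free energy (Grimme's treatment of low modes, at 298 K and 1 atm) is meant, counted from the starting minimum, save where noted.

What is the barrier? The calculation arrives at a 27.1 kcal/mol barrier. The blind forecast of 22.0 kcal/mol for the barrier lies 5.1 kcal/mol under the calculated value. A single starting conformer stands behind the barrier.

And what is the balance of the whole step? Next comes a reaction energy that comes to 4.2 kcal/mol from start to end of the path, with the products still together as an ion pair.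

Now the geometry, and what has to be known there is how much bonding each changing bond carries. The Wiberg bond orders were taken from GFN2-xTB. The saddle-point structure has N5-C7 with a bond order of 0.33 in the transition state, beside C7-Br6 with a bond order of 0.55.

How far apart do carbon and bromine stand? The optimised structures show C7-Br6 at 1.95 Å at the start of the path and C7-Br6 measuring 2.49 Å in the transition state. The forecast of 2.55 Å for C7-Br6 is 0.06 Å longer than the calculated value.

What remains is the distance between nitrogen and carbon. The optimised structures have N5-C7 measuring 1.51 Å at the end of the path and N5-C7 measuring 2.04 Å at the saddle. The forecast of 2.05 Å for N5-C7 is 0.01 Å longer than the calculated value. The potential stands in for ωB97M-V with def2-TZVPD. The reaction energy is uphill only because nothing solvates the ions in the gas phase: in a polar solvent such a ring closure runs downhill, to the ammonium salt.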